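`CO[c:9]1[cH:4][cH:2]o[cH:7]1.Clc1ccc(C[CH:1]=[O:3])cc1`

Notes to self: one saddle point, several barriers. Start with the drawing. The methoxy group sits on C9, and C9 is bonded to C7, one end of the furan's diene. C7 also carries the ring oxygen, and so does C2, the other end, which is bonded to C4. On the partner, C1 is the aldehyde carbon: it has one hydrogen, the double bond to O3, and a methylene leading to a para-chlorophenyl ring. The reaction as drawn: `CO[c:9]1[cH:4][cH:2]o[cH:7]1.Clc1ccc(C[CH:1]=[O:3])cc1>>CO[C:9]1=[CH:4][C@H:2]2O[C@@H:7]1[C@@H:1](Cc1ccc(Cl)cc1)[O:3]2`.

As drawn, from left to right, this step is a hetero-Diels-Alder reaction of a diene with a heterodienophile.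

C7-C1 and C2-O3 are the two new bonds. C9-C4 rises to a double bond, while C1-O3, C7-C9 and C4-C2 each drop to a single bond. The transition state is endo, and its reacting atoms form a ring of six atoms. Which number is "the barrier" of this saddle point? How far does that number move with the kind of energy, and how far with the level?

The setting, unless another is named: electronic energy, ωB97M-V/def2-TZVP//B3LYP-D3(BJ)/def2-SVP, the gas phase, with a barrier measured from the separated molecules. For the saddle point, the calculation finds a 16.3 kcal/mol barrier in electronic energy above the separated molecules at ωB97M-V/def2-TZVP//B3LYP-D3(BJ)/def2-SVP in the gas phase.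

Now the kinds of energy, one at a time. Next on the ladder comes an 18.7 kcal/mol barrier in electronic energy with zero-point energy above the separated molecules at ωB97M-V/def2-TZVP//B3LYP-D3(BJ)/def2-SVP in the gas phase. The enthalpy of activation is the enthalpy of the saddle point minus that of the separated reactants, the heat content of each including its vibrational and thermal terms. For enthalpy, the saddle point has a 17.7 kcal/mol barrier in enthalpy above the separated molecules at ωB97M-V/def2-TZVP//B3LYP-D3(BJ)/def2-SVP in the gas phase. In free energy, the computed value is a 33.6 kcal/mol barrier in free energy (harmonic, 1 atm) above the separated molecules at ωB97M-V/def2-TZVP//B3LYP-D3(BJ)/def2-SVP in the gas phase. Treating the low modes after Grimme gives a 33.9 kcal/mol barrier in free energy (low modes after Grimme, 1 atm) above the separated molecules at ωB97M-V/def2-TZVP//B3LYP-D3(BJ)/def2-SVP in the gas phase. With the other standard state, the harmonic treatment stands at a 31.7 kcal/mol barrier in free energy (harmonic, 1 M) above the separated molecules at ωB97M-V/def2-TZVP//B3LYP-D3(BJ)/def2-SVP in the gas phase. The low-mode treatment there stands at a 32.0 kcal/mol barrier in free energy (low modes after Grimme, 1 M) above the separated molecules at ωB97M-V/def2-TZVP//B3LYP-D3(BJ)/def2-SVP in the gas phase.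

Now keep the geometries and swap the level: one set of structures, the saddle point and the minima on both sides as optimised at B3LYP-D3(BJ)/def2-SVP, gives a barrier in electronic energy above the separated molecules in the gas phase of 13.0 kcal/mol at B3LYP-D3(BJ)/def2-SVP, 23.1 kcal/mol at B3LYP/6-31G(d), 15.4 kcal/mol at M06-2X/6-311+G(d,p), 15.6 kcal/mol at ωB97X-D/6-311+G(d,p) and 16.3 kcal/mol at ωB97M-V/def2-TZVP. Going from B3LYP-D3(BJ)/def2-SVP to B3LYP/6-31G(d)//B3LYP-D3(BJ)/def2-SVP, in electronic energy in the gas phase, raises the barrier, counted from the separated molecules, by 10.1 kcal/mol. Likewise, going from B3LYP-D3(BJ)/def2-SVP to M06-2X/6-311+G(d,p)//B3LYP-D3(BJ)/def2-SVP, in electronic energy in the gas phase, raises the barrier, counted from the separated molecules, by 2.4 kcal/mol. In the same way, going from B3LYP-D3(BJ)/def2-SVP to ωB97X-D/6-311+G(d,p)//B3LYP-D3(BJ)/def2-SVP, in electronic energy in the gas phase, raises the barrier, counted from the separated molecules, by 2.6 kcal/mol.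

Where does the step lead? The step shows a 5.1 kcal/mol reaction energy in electronic energy between the minima at the two ends of the path at B3LYP-D3(BJ)/def2-SVP in the gas phase. The calculation also has a -1.1 kcal/mol reaction energy in electronic energy between the minima at the two ends of the path at ωB97M-V/def2-TZVP//B3LYP-D3(BJ)/def2-SVP in the gas phase.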